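One bond has to be made and one broken in `C[C:8](C1CCC1)=[O+:3][BH3-:4]>>C[C@H:8](C1CCC1)[O:3][BH2:4]`: H4-C8 forms and B4-H4 breaks. The step drawn here, read from left to right, is a hydride shift from boron to carbon in the Lewis adduct of a borane and a carbonyl compound. The reactant is one molecule, the adduct of methyl cyclobutyl ketone with borane, in which the carbonyl oxygen O3 is joined to the boron atom B4. As drawn it carries two formal charges, a plus on O3 and a minus on B4, and the species as a whole is neutral. B4 has four neighbours: O3, H4 and two further hydrogens. The three hydrogens on boron are alike as drawn, and H4 is simply the name for the one that moves. O3 has two neighbours, B4 through a single bond and C8 through a double bond. C8 has three neighbours: O3, the carbon of a methyl group and one carbon of a cyclobutyl group, and it bears no hydrogen. The cyclobutyl group is a saturated ring of four carbons, and none of its bonds changes in the step. The atoms H4, B4, O3 and C8 form an unbranched chain in the reactant, with H4 at one end and C8 at the other. C8-O3 drops to a single bond, while B4-O3 is drawn as a single bond on both sides. The product is an alkoxyborane with no formal charges: C8 now bears the former H4, the methyl group, the cyclobutyl group and O3, and is a stereocentre drawn with one configuration, and B4 now bears O3 and two hydrogens. Gas phase, electronic energies, barriers from the reactant at its lowest located minimum; the geometries come from B3LYP-D3(BJ)/def2-SVP. At B3LYP-D3(BJ)/def2-SVP this step's barrier is 16.4 kcal/mol, at B3LYP-D3(BJ)/def2-TZVP 15.1 kcal/mol: a move by -1.3 kcal/mol. Eight of ten of the 120 steps of its class computed alike show a move between -1.4 kcal/mol and -0.3 kcal/mol, with a median of -0.8 kcal/mol: this step lies inside that span. Add the class's median to a barrier at B3LYP-D3(BJ)/def2-SVP: in eight of ten or more of these steps the sum lay within 0.6 kcal/mol of the barrier at B3LYP-D3(BJ)/def2-TZVP; on a next step of the class allow for as much. This step's own sum, 15.6 kcal/mol, misses its barrier at B3LYP-D3(BJ)/def2-TZVP by 0.5 kcal/mol: within the allowance; taken as it is, the barrier at B3LYP-D3(BJ)/def2-SVP misses that at B3LYP-D3(BJ)/def2-TZVP by 1.3 kcal/mol; this step is one of the 120 steps counted.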